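The two reactants differ at one atom. In `N[CH2:9][NH:8][CH:7]=O`, C9 carries an amino group, N8 and two hydrogens, one of which is H9; in `C[CH:9](N)[NH:8][CH:7]=O`, a methyl group stands in place of the second hydrogen. N8 links C9 to the formyl carbon C7 in both structures. The step moves H9 from C9 to C7: C7-H9 forms, C9-H9 breaks, N8-C7 breaks, and C9-N8 rises to a double bond, with the reacting atoms in a ring of four atoms at the transition state. The varied group therefore sits directly on a reacting atom, one that loses a bond to H9 and gains double-bond character towards N8. How high is the barrier with each group on C9? Which of the changing bonds has come how far at the transition state, and what charge does C9 carry there? What follows is electronic energy at ωB97M-V/def2-TZVP on geometries from B3LYP-D3(BJ)/def2-SVP in the gas phase wherever nothing else is named, with each barrier counted from the minimum at the reactant end of the path. From the hydrogen member to the methyl member the barrier in electronic energy above the minimum at the reactant end of the path at ωB97M-V/def2-TZVP//B3LYP-D3(BJ)/def2-SVP in the gas phase goes down by 3.6 kcal/mol, from 69.3 kcal/mol to 65.7 kcal/mol.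

Bond orders are Wiberg bond orders in the IAO basis and charges are IAO charges, at B3LYP-D3(BJ)/def2-SVP. The varied group stands on C9. The bond to ask about now is C9-H9, set against N8-C7, the bond on the far side of N8. At the transition state of the hydrogen member, N8-C7 is less advanced than C9-H9, and at the transition state of the methyl member, C9-H9 is further along than N8-C7. What of C7-H9, the new bond at the other end of the ring? At the transition state of the hydrogen member, C7-H9 is further along than N8-C7, and at the transition state of the methyl member, N8-C7 is less advanced than C7-H9. As for the place of the saddle point on the path, the transition state is central in both members. Setting the two structures side by side, the two members are about the same in the share of its change in bond order that C7-H9 has made, the share of its change in bond order that C9-H9 has made, the share of its change in bond order that N8-C7 has made, the charge on H9, the charge on N8 and the charge on C7, all at the transition state. One reacting atom remains, C9 itself, the bearer of the varied group. In the calculation, the charge on C9 at the transition state of the methyl member, 0.31 e, is more positive than that at the transition state of the hydrogen member, 0.17 e.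

Where does the step end? The varied group stays on C9 through to the products, `[H]/N=C\N` in one member and `[H]/N=C(/C)N` in the other, each released beside `C=O`. For these two ends of the path, the reaction energy in electronic energy between the minima at the two ends of the path at ωB97M-V/def2-TZVP//B3LYP-D3(BJ)/def2-SVP in the gas phase for the hydrogen member, 25.6 kcal/mol, is higher than that for the methyl member, 23.8 kcal/mol. A second pair of barriers comes from the calculations that supplied the geometries. The hydrogen member has a barrier of 68.1 kcal/mol in electronic energy above the minimum at the reactant end of the path at B3LYP-D3(BJ)/def2-SVP in the gas phase for the hydrogen member. The methyl member has a barrier of 64.3 kcal/mol in electronic energy above the minimum at the reactant end of the path at B3LYP-D3(BJ)/def2-SVP in the gas phase for the methyl member.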